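`c1ccc([C:10]2=[CH:3][C:5](=[O:4])[C:9](=[O:7])[O:2]2)c(-c2ccncc2)c1>>c1ccc([C:10]([CH:3]=[C:5]=[O:4])=[O:2])c(-c2ccncc2)c1.[C-:9]#[O+:7]`

`c1ccc([C:10]2=[CH:3][C:5](=[O:4])[C:9](=[O:7])[O:2]2)c(C2OCCO2)c1>>c1ccc([C:10]([CH:3]=[C:5]=[O:4])=[O:2])c(C2OCCO2)c1.[C-:9]#[O+:7]`

Read from left to right, both reactions drawn here are of one class: each is a loss of carbon monoxide from a furan-2,3-dione to an alpha-oxoketene.

One group is the single change between the two structures: the 4-pyridyl member carries a pyridine ring, joined through the carbon opposite its nitrogen, and the 1,3-dioxolan-2-yl member carries a saturated five-membered ring, joined through the carbon between its two oxygens. The rest of the drawing is shared. Each reactant contains a five-membered ring with one oxygen in it. Going round that ring: O2, C9, C5, C3, C10, back to O2. C9 bears O7 as a carbonyl oxygen, C5 bears O4 the same way, C3 carries a hydrogen and a double bond to C10, and C10 carries a benzene ring. The changed group sits on that benzene ring, ortho to the carbon bonded to C10. It is bonded to none of the labelled atoms: two benzene carbons stand between it and C10.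

In both reactions, O2-C9 and C9-C5 break, and no new bond forms between atoms that were apart. C9 leaves with O7 as carbon monoxide, and C9-O7 rises to a triple bond. In the remaining chain, O2-C10 rises to a double bond, C3-C10 drops to a single bond, and C5-C3 rises to a double bond. The ring is now open: C10 is a ketone carbon still holding the substituted benzene ring, and C5 with O4 is the ketene end of each alpha-oxoketene.

The numbers compared are electronic energies in the gas phase; two barriers that lie 1.0 kcal/mol or less apart count as too close to call; the energies at both levels rest on the geometries optimised at B3LYP-D3(BJ)/def2-SVP; both members' barriers are counted from the reactant at its lowest located minimum.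

For the 4-pyridyl member the barrier at M06-2X/def2-TZVP is 29.4 kcal/mol, for the 1,3-dioxolan-2-yl member it is 30.6 kcal/mol, a gap of 1.2 kcal/mol with the 4-pyridyl member as the lower.

The 4-pyridyl member comes to a barrier of 28.0 kcal/mol at ωB97M-V/def2-TZVP, the 1,3-dioxolan-2-yl member to one of 29.1 kcal/mol; the gap is 1.1 kcal/mol, and the lower barrier is the 4-pyridyl member's.

The 4-pyridyl member's barrier moves by -1.4 kcal/mol from M06-2X/def2-TZVP to ωB97M-V/def2-TZVP, the 1,3-dioxolan-2-yl member's by -1.5 kcal/mol; the gap between the two, counted as the 1,3-dioxolan-2-yl member's barrier less the 4-pyridyl member's, changes from +1.2 kcal/mol to +1.1 kcal/mol, by 0.1 kcal/mol.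

Taking the counted pairs of the class together, 365 pairs of 258 reactions, a single barrier moves by a median of 1.2 kcal/mol, the gap of a pair by a median of 0.2 kcal/mol, signs left aside; eight of ten gaps stay within 0.6 kcal/mol; 208 of the pairs have a gap that is called at M06-2X/def2-TZVP: at ωB97M-V/def2-TZVP the order is kept in 196 of these, turned round in none and too close to call in 12; this pair is one of those counted.

Should a further pair of this class come up, carry the gap over from M06-2X/def2-TZVP to ωB97M-V/def2-TZVP unchanged and allow 0.6 kcal/mol, which covers eight cases of ten; against a gap's 0.2 kcal/mol, a barrier's own median move is 1.2 kcal/mol: twice as much or more; these numbers leave aside how near either level comes to the truth.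

With 0.1 kcal/mol, the move of this pair's gap lies within the allowance of 0.6 kcal/mol; the 4-pyridyl member has the lower barrier at M06-2X/def2-TZVP and at ωB97M-V/def2-TZVP alike: the order holds.

How often such an estimate holds was counted on some computed cases of the class; for further cases it may hold less often.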